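`C=C[C:8]#[N+:5][O-:2].COC[C:1](C(F)F)=[O:3]`

C8-O3 and O2-C1 are the bonds that have to be made in this reaction: `C=C[C:8]#[N+:5][O-:2].COC[C:1](C(F)F)=[O:3]>>C=C[C:8]1=[N:5][O:2][C@@:1](COC)(C(F)F)[O:3]1`. The step drawn here, read from left to right, is a 1,3-dipolar cycloaddition of a nitrile oxide to a carbonyl group.

What has to be broken? As drawn, no bond breaks outright. C8-N5 drops from a triple to a double bond, and O3-C1 drops from a double to a single bond.

What are the two molecules? The left one, `C=C[C:8]#[N+:5][O-:2]`, is the nitrile oxide: a chain of C8, N5 and O2, with a triple bond between C8 and N5 and a single bond between N5 and O2. N5 carries a formal positive charge and O2 a formal negative charge. C8 bears a vinyl group, and neither of its two carbons takes part in a bond that changes. The right one, `COC[C:1](=[O:3])C(F)F`, is a ketone. Its carbonyl carbon, C1, is double-bonded to O3 and bears two further groups: a methoxymethyl group and a difluoromethyl group.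

Which atom meets which? C8 bonds to O3, and O2 bonds to C1. So the carbon end of the chain joins the carbonyl oxygen, and the oxygen end joins the carbonyl carbon.

And what is new in the product, `C=C[C:8]1=[N:5][O:2][C@@:1](COC)(C(F)F)[O:3]1`? It holds a five-membered ring, running through C8, N5, O2, C1 and O3 and back to C8. C8 keeps its vinyl group and now bears O3. C1 now has four single bonds, to O2, O3 and its two groups, and it is drawn with one defined configuration. The formal charges on N5 and O2 are gone.

In this class two molecules meet at the saddle point; level, geometries and harmonic frequencies: B3LYP-D3(BJ)/def2-SVP, gas phase; both barriers count from the separated molecules. Added here is the change in zero-point energy, the energy that a molecule's vibrations keep even at absolute zero. 4.9 kcal/mol in electronic energy, 5.9 kcal/mol with zero-point energy: a correction of +1.0 kcal/mol. In the 47 reactions counted for this class the median correction is +1.0 kcal/mol, four in five from +0.7 kcal/mol to +1.7 kcal/mol. A margin of 0.7 kcal/mol around the electronic barrier plus 1.0 kcal/mol took in at least four in five of these reactions: keep it for a further reaction. 4.9 kcal/mol plus 1.0 kcal/mol makes 5.9 kcal/mol; computed: 5.9 kcal/mol; the gap, 0.0 kcal/mol, lies inside the margin.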